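Two bonds have to break in `C[C:7]1=[CH:1][CH2:3][S:8](=O)(=O)[CH2:10][CH:4]=[C:6]1C(F)F>>C/[C:7]([CH:1]=[CH2:3])=[C:6](\C(F)F)[CH:4]=[CH2:10].O=[S:8]=O`: C3-S8 and C10-S8. Both join S8 to a ring methylene group. The reactant is a seven-membered ring that contains one sulfur atom with two oxygens on it. Once both bonds are gone, the sulfur leaves with its oxygens as `O=S=O`, and the ring has opened to the chain `C=C/C(C)=C(\C=C)C(F)F`.

What becomes of the carbon skeleton? C3-C1 rises to a double bond, C4-C10 rises to a double bond and C7-C6 rises to a double bond. C1-C7 drops to a single bond and C6-C4 drops to a single bond. The methyl group stays on C7 and the difluoromethyl group stays on C6.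

The step drawn here, read from left to right, is a cheletropic loss of sulfur dioxide from a 2,7-dihydrothiepine 1,1-dioxide to a hexa-1,3,5-triene whose middle double bond is cis along the chain. In the triene that forms, the chain runs cis through the middle double bond, so the two other groups on that bond, one of them a methyl group, stand cis to each other; whether the bond is labelled E or Z depends only on the priority ranks of its groups.

Two questions stay open from the structures alone. How high is the saddle point between ring and chain, and where do the products lie against the ring? One saddle point can be quoted with several numbers, so the convention comes first. For this text, energies are given in electronic energy at ωB97M-V/def2-TZVP//B3LYP-D3(BJ)/def2-SVP in the gas phase and a barrier is counted from the reactant at its lowest located minimum, unless something else is named. The opening of the ring in the calculation faces a 40.3 kcal/mol barrier in electronic energy above the reactant at its lowest located minimum at ωB97M-V/def2-TZVP//B3LYP-D3(BJ)/def2-SVP in the gas phase.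

What do other levels of theory give for the same structures? One set of structures, the saddle point and the minima on both sides as optimised at B3LYP-D3(BJ)/def2-SVP, gives a barrier in electronic energy above the reactant at its lowest located minimum in the gas phase of 23.5 kcal/mol at B3LYP-D3(BJ)/def2-SVP, 28.4 kcal/mol at B3LYP-D3(BJ)/def2-TZVP, 33.9 kcal/mol at M06-2X/6-311+G(d,p), 34.9 kcal/mol at ωB97X-D/6-311+G(d,p) and 40.3 kcal/mol at ωB97M-V/def2-TZVP.

How far does each of these stand from the energy of the level that made the geometries? Taking them one at a time, set against B3LYP-D3(BJ)/def2-SVP, B3LYP-D3(BJ)/def2-TZVP//B3LYP-D3(BJ)/def2-SVP raises the barrier, counted from the reactant at its lowest located minimum, by 4.9 kcal/mol; both barriers are in electronic energy in the gas phase. Next, set against B3LYP-D3(BJ)/def2-SVP, M06-2X/6-311+G(d,p)//B3LYP-D3(BJ)/def2-SVP raises the barrier, counted from the reactant at its lowest located minimum, by 10.4 kcal/mol; both barriers are in electronic energy in the gas phase. Then, set against B3LYP-D3(BJ)/def2-SVP, ωB97X-D/6-311+G(d,p)//B3LYP-D3(BJ)/def2-SVP raises the barrier, counted from the reactant at its lowest located minimum, by 11.4 kcal/mol; both barriers are in electronic energy in the gas phase.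

Where does the step lead at the end of the path? The step has a 26.5 kcal/mol reaction energy in electronic energy between the minima at the two ends of the path at ωB97M-V/def2-TZVP//B3LYP-D3(BJ)/def2-SVP in the gas phase. The same step shows a 16.8 kcal/mol reaction energy in electronic energy between the minima at the two ends of the path at B3LYP-D3(BJ)/def2-SVP in the gas phase.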